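`O=[C:6]1[CH:2]=[CH:5][C@H:3]1C1OCCO1>>O=[C:6]=[CH:2]/[CH:5]=[CH:3]\C1OCCO1`

`C[Si](C)(C)O[C@@H:3]1[CH:5]=[CH:2][C:6]1=O>>C[Si](C)(C)O/[CH:3]=[CH:5]\[CH:2]=[C:6]=O`

The two reactions shown share their class: either one, taken from left to right as drawn, is an electrocyclic ring opening of a cyclobutenone to a vinylketene.

The single change between the two structures is the group on C3: a 1,3-dioxolan-2-yl group in the 1,3-dioxolan-2-yl member, a trimethylsiloxy group in the trimethylsiloxy member. On the left-hand side of either member stands a cyclobutenone, a four-membered ring of C6, C2, C5 and C3, with the carbonyl oxygen on C6 and a double bond between C2 and C5. On the right-hand side stands an open chain of the same four carbons, C3, C5, C2 and C6 in that sequence, which ends in the ketene unit at C6. The same bonds change in both members. C6-C3 breaks, and the ring is gone with it. C6-C2 rises to a double bond, C5-C3 rises to a double bond, and C2-C5 drops to a single bond. On each side the changed group is bonded directly to C3, an atom whose bonds change: on the left-hand side C3 is the ring carbon bonded to C6, and on the right-hand side it is the end of the chain away from C6. The 1,3-dioxolan-2-yl group is attached through its ring carbon between the two oxygens, the trimethylsiloxy group through its oxygen, and their remaining atoms lie further off.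

Right-hand side less left-hand side, taken between the reactant and the product, each at its lowest located minimum: that is either member's reaction energy; reaction energies are ranked with their signs, the more negative being the lower, and not ranked at 1.0 kcal/mol or less apart; neither the kind of energy nor the level changes: each number is an electronic reaction energy at B3LYP-D3(BJ)/def2-SVP; in the solvent model no structure is relaxed again: reactants and products stand as optimised in the gas phase. The reaction energies in the gas phase are -4.9 kcal/mol (the 1,3-dioxolan-2-yl member) and -10.7 kcal/mol (the trimethylsiloxy member); the trimethylsiloxy member's reaction energy is the lower of the two, by 5.8 kcal/mol. The 1,3-dioxolan-2-yl member's reaction energy in a conductor-like polarizable continuum model of toluene amounts to -4.0 kcal/mol, the trimethylsiloxy member's to -10.1 kcal/mol; the difference comes to 6.1 kcal/mol, and the lower value belongs to the trimethylsiloxy member. Run the trimethylsiloxy member's reaction forwards and the 1,3-dioxolan-2-yl member's backwards, on paper: the energy of that exchange is the trimethylsiloxy member's reaction energy less the 1,3-dioxolan-2-yl member's. The shifts from the gas phase to the conductor-like model of toluene are +0.9 kcal/mol (the 1,3-dioxolan-2-yl member) and +0.6 kcal/mol (the trimethylsiloxy member): the difference goes from -5.8 kcal/mol to -6.1 kcal/mol, a change of 0.3 kcal/mol. From 256 reactions of this class 275 pairs were formed and counted: signs aside, the median is 1.0 kcal/mol for a reaction energy's shift and 0.3 kcal/mol for a difference's change, and 0.5 kcal/mol bounds the change in eight pairs out of ten; for the 198 pairs that can be ranked in the gas phase, the ranking in the conductor-like model of toluene is the same in 188, reversed in none and too close to call in 10; this pair is part of that count. Given a further pair from this class, the difference in the gas phase serves as the estimate in the conductor-like model of toluene, to within 0.5 kcal/mol eight times out of ten; the ranking is kept in 188 of 198 ranked pairs; single reaction energies are shifted at least twice as much, 1.0 kcal/mol against 0.3 kcal/mol in the median; whether the continuum model is right in itself, these counts do not say. Carried over unchanged, this pair's difference would be off by 0.3 kcal/mol, within the 0.5 kcal/mol allowed; in the gas phase as in the conductor-like model of toluene, the lower reaction energy belongs to the trimethylsiloxy member.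

How often such an estimate holds was counted on some computed cases of the class; for further cases it may hold less often.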